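Which bonds between the labelled atoms change in `CCC(=O)c1ccc(-[c:7]2[n:9][n:1][n:6](C)[n:8]2)cc1>>CCC(=O)c1ccc([C:7]#[N+:8][N-:6]C)cc1.[N:9]#[N:1]`, and how is the barrier of this step to be stated?

The step drawn here, read from left to right, is a loss of dinitrogen from a 2,5-disubstituted tetrazole to a nitrile imine.

Two bonds have to be broken: C7-N9 and N6-N1. The bonds to be made are built on links that already exist, for C7-N8 and N1-N9 both stand in the ring of the reactant and both are drawn as triple bonds on the product side.

The reactant is a five-membered ring of one carbon and four nitrogens, which reads C7, N9, N1, N6, N8 and back to C7. C7 is bonded in the ring to N9 and N8, and N6 is bonded in the ring to N1 and N8, so N8 lies between C7 and N6, while N9 and N1 form the adjacent pair on the other arc. Outside the ring, C7 bears a benzene ring, and that benzene ring carries a propanoyl group in the para position, a ketone with an ethyl group on its carbonyl carbon. N6 bears a methyl group. N9, N1 and N8 bear no substituent, and no ring atom carries hydrogen.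

Breaking C7-N9 and N6-N1 opens the ring at two places and frees the pair N9 and N1 as dinitrogen, a molecule with a triple bond between them. The other product is an open chain in which C7 keeps its benzene ring and has a triple bond to N8, N8 bears a formal positive charge, and N6, at the end of the chain with its methyl group, bears a formal negative charge.

In this class one molecule passes through the saddle point; level, geometries and harmonic frequencies: B3LYP-D3(BJ)/def2-SVP, gas phase; both barriers count from the reactant at its lowest located minimum.

Zero-point energy is what a molecule's vibrations keep at absolute zero; a barrier takes in its change from starting point to saddle point.

43.9 kcal/mol in electronic energy, 39.9 kcal/mol with zero-point energy: a correction of -4.0 kcal/mol.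

197 reactions counted for the class: a median correction of -3.7 kcal/mol, four in five between -3.9 kcal/mol and -3.6 kcal/mol.

Taking 3.7 kcal/mol off the electronic barrier of each of these reactions gave the one with zero-point energy to within 0.2 kcal/mol in at least four cases in five: the margin to keep.

Here: 40.2 kcal/mol with the median correction, 39.9 kcal/mol by the calculation: 0.3 kcal/mol apart, outside the margin.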